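`C=CC(C)(C)[N:8]=[O:1].[OH2:4]`

Notes to self on water adding across a nitroso group. On seeing the structures, the forecaster thought of a lone water molecule laid across a polar double bond. The forecaster reasoned that the proton would have to travel along a badly bent line between the two oxygens while the new bond to nitrogen is made. For that reason it expected a high barrier. The forecaster judged that the nitroso nitrogen should take an incoming oxygen somewhat willingly, but it expected the quaternary carbon next door to give the nitrogen no electronic help. The forecaster argued that a product with two hydroxyl groups on one nitrogen should be an unfavourable arrangement, so it expected the transition state to be late. The forecaster pictured the proton past the midpoint of its trip, so that O4-H4 should be stretched beyond its normal length and O1-H4 should be the closer contact of the two.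

Now the structures themselves, to keep the labels straight. The whole reaction is `C=CC(C)(C)[N:8]=[O:1].[OH2:4]>>C=CC(C)(C)[N:8]([OH:1])[OH:4]`. For the names used below, partner A is `C=CC(C)(C)[N:8]=[O:1]`, which bears O1 and N8, and partner B is `[OH2:4]`, which bears O4 and H4. Reading the drawing: N8-O4 forms, O1-H4 forms, O4-H4 breaks. The double bond N8-O1 drops to a single bond. The four atoms N8, O1, H4 and O4 close a ring of four at the transition state. The vinyl group and the two methyl groups on the quaternary carbon are drawn unchanged on both sides of the arrow.

Geometry next. According to the calculation, the path has a single stage. The saddle point it locates has N8-O4 at 1.81 Å and O1-H4 at 1.21 Å and O4-H4 at 1.26 Å at the transition state. For reference, the calculation gives an O4-H4 distance of 0.97 Å at the reactant end of the path, and at the other end an O1-H4 distance of 0.98 Å at the product end of the path with an N8-O4 distance of 1.42 Å. The saddle point carries a single imaginary frequency of 1980i cm-1. What moves in that mode? The calculation says that of the stretching of the three forming and breaking bonds in the imaginary mode, O4-H4 makes up 54%, that of the stretching of the three forming and breaking bonds in the imaginary mode, O1-H4 makes up 46%, and that of the stretching of the three forming and breaking bonds in the imaginary mode, N8-O4 makes up 0%.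

How far along are the bonds? A word on definitions: by bond order is meant the Wiberg bond order in the IAO basis, by charge the IAO charge, at B3LYP-D3(BJ)/def2-SVP. With that settled, the calculation finds that N8-O4 has made 62% of its change in bond order at the transition state, and that the three forming and breaking bonds have made 56% of their change in bond order on average. For the proton itself, at the transition state, O4-H4 and O1-H4 are about equally far along. The calculation also gives an N8-O1 bond order of 1.22 at the transition state. On the charges, the calculation finds that partner B has given up 0.16 e of charge at the transition state.

Now the energies, and the convention to remember: the level is M06-2X/def2-TZVP//B3LYP-D3(BJ)/def2-SVP in the gas phase and the energies are given in electronic energy, unless something else is named; a barrier is counted from the separated molecules. The calculation gives a barrier of 50.1 kcal/mol in electronic energy above the separated molecules at M06-2X/def2-TZVP//B3LYP-D3(BJ)/def2-SVP in the gas phase. At the geometry level alone it gives a barrier of 40.9 kcal/mol in electronic energy above the separated molecules at B3LYP-D3(BJ)/def2-SVP in the gas phase. What does bending each molecule into its transition-state form cost? By the calculation, the electronic distortion energy of partner B at B3LYP-D3(BJ)/def2-SVP in the gas phase, 28.9 kcal/mol, is larger than that of partner A, 12.2 kcal/mol. Beside these the calculation puts an electronic interaction energy of -0.3 kcal/mol between the two distorted partners at the transition state at B3LYP-D3(BJ)/def2-SVP in the gas phase.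

Item by item against the forecast. On the barrier: the blind forecast of 38.0 kcal/mol for the barrier in electronic energy above the separated molecules at M06-2X/def2-TZVP//B3LYP-D3(BJ)/def2-SVP in the gas phase came out 12.1 kcal/mol too low. On the position of the transition state: the blind forecast that the transition state would be late does not hold: the transition state is central. On the forming bond to hydrogen: the blind forecast of 1.19 Å for O1-H4 at the transition state came out 0.02 Å too short, which counts as a hit. On the breaking bond to hydrogen: the forecast of 1.26 Å for O4-H4 came out exactly right, which counts as a hit.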